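Look at the groups around the reacting atoms in this drawing: `FC(F)(F)O[C:3]1=[C:10](Cl)[C:5](=[O:9])[C:8](=[O:7])[O:6]1>>[O+:7]#[C-:8].FC(F)(F)O[C:3](=[O:6])[C:10](Cl)=[C:5]=[O:9]`.

The step drawn here, read from left to right, is a loss of carbon monoxide from a furan-2,3-dione to an alpha-oxoketene.

The reactant, `[O:7]=[C:8]1[O:6][C:3](OC(F)(F)F)=[C:10](Cl)[C:5]1=[O:9]`, is a five-membered ring of four carbons and one oxygen. C8 carries the carbonyl oxygen O7 and is bonded to the ring oxygen O6 and to C5. C5 carries a second carbonyl oxygen, O9, and its other ring neighbour is C10, which bears the chlorine. C3 is bonded to O6 and bears the trifluoromethoxy group, and C10-C3 is the ring's double bond.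

What do you find on the other side? Two molecules. One is carbon monoxide, `[C-:8]#[O+:7]`, made of C8 and O7, drawn with a triple bond, a formal plus on O7 and a formal minus on C8. The other is the open-chain alpha-oxoketene, `[O:9]=[C:5]=[C:10](Cl)[C:3](=[O:6])OC(F)(F)F`. You can see C5 as its ketene carbon, double-bonded to both C10 and O9, while C3 is now the carbon of an ester group, with O6 as its carbonyl oxygen.

Which bonds are gone? O6-C8 breaks and C8-C5 breaks, the two bonds that held C8 in the ring. Which are new? No bond joins atoms that were apart on the left. Between atoms already bonded, O6-C3 rises to a double bond, C5-C10 rises to a double bond, and C10-C3 drops to a single bond.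

The energies are electronic, in the gas phase; only the level of the energy changes: the geometries are those of B3LYP-D3(BJ)/def2-SVP; by reaction energy is meant the difference between the separate, relaxed molecules of the two sides.

From B3LYP-D3(BJ)/def2-SVP to B3LYP-D3(BJ)/def2-TZVP this step's reaction energy goes from 9.8 kcal/mol to 3.8 kcal/mol; the shift is -6.0 kcal/mol.

Among the 350 steps counted for this class, the median shift is -6.6 kcal/mol, with eight of ten between -7.7 kcal/mol and -6.1 kcal/mol; this step is among those counted and lies over that span.

On a further step of the class, its reaction energy at B3LYP-D3(BJ)/def2-SVP less 6.6 kcal/mol stands for the one at B3LYP-D3(BJ)/def2-TZVP, allowing 1.1 kcal/mol (how far the span above reaches from its median); such a margin covers the move from one level to the other and says nothing of the error left at the second.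

On this step: 9.8 kcal/mol less 6.6 kcal/mol gives 3.2 kcal/mol, where B3LYP-D3(BJ)/def2-TZVP gives 3.8 kcal/mol; 0.6 kcal/mol apart, inside the margin; since the margin is the span's longer side, a step beyond the end nearer the median can still lie inside it.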